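How far can someone get with this step, `CO[c:8]1[cH:4][cH:3]oc(=O)[cH:1]1.CO[C:7]#[C:5]C>>CO[C:8]1=[CH:4][C@H:3]2OC(=O)[C@@H:1]1[C:7](OC)=[C:5]2C`, from the structures alone, before any calculation is consulted?

The forecaster thought at once that the pyrone ring would be disrupted in this step and that this should cost energy. The step drawn here, read from left to right, is a Diels-Alder reaction of a 2-pyrone with an alkyne. Partner A is `CO[c:8]1[cH:4][cH:3]oc(=O)[cH:1]1`, which bears C1, C3, C4 and C8, and partner B is `C[C:5]#[C:7]OC`, which bears C5 and C7.

Let us read the drawing slowly, as you would at your desk. Partner A is a ring of six atoms: C1, C8, C4, C3, the ring oxygen and the carbonyl carbon. C1 stands next to the carbonyl carbon, C3 stands next to the ring oxygen, and a methoxy group stands on C8. Partner B is a short chain: C7 carries a methoxy group, C5 carries a methyl group, and a triple bond joins them. Two new bonds form, C1-C7 and C3-C5, and the two alkyne carbons then bridge C1 and C3. In the drawn product, C8-C4 is a double bond and C7-C5 is a double bond.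

Next the forecaster reasoned that an alkyne should be a poorer partner than an alkene. The forecaster judged that these two costs would fix the barrier above the complex of the partners, and it guessed a figure for that barrier. The forecaster reasoned that the methoxy group on C8 would push electron density onto C1 and C4. It reasoned that the carbonyl group and the ring oxygen would leave C3 as the electrophilic end. It expected the methoxy group on the alkyne to give C7 positive character and to make C5 the nucleophilic carbon. The forecaster judged that group to be the stronger donor and C3 to be the better acceptor. It expected C3-C5 to lead and to be the shorter bond at the transition state, while C1-C7 would lag and stay long. The forecaster concluded that one bond fairly advanced and the other hardly begun would place the transition state at a central point of the path.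

Here the calculation takes over. Take the saddle point itself. The optimised structure has a single imaginary frequency of 510i cm-1. The path runs in one stage.

Now look at the bond between C3 and C5. The saddle point has a C3-C5 distance of 2.07 Å at the transition state. The forecast of 2.12 Å for C3-C5 was 0.05 Å too long, which counts as a hit. Across the ring, the bond from C1 to C7 shows a C1-C7 distance of 2.41 Å. The forecast of 2.60 Å for C1-C7 was 0.19 Å too long. The finished bonds come to a C1-C7 distance of 1.53 Å at the product end of the path and a C3-C5 distance of 1.53 Å.

There is a second way to read these same bonds. By bond order is meant the Wiberg bond order in the IAO basis, by charge the IAO charge, at B3LYP-D3(BJ)/def2-SVP. The forming bonds carry a bond order of 0.42 for C3-C5 at the transition state and a bond order of 0.24 for C1-C7. The old ring bonds stand at a bond order of 1.37 for C8-C4, a bond order of 1.33 for C1-C8 and a bond order of 1.35 for C4-C3. The alkyne unit shows a bond order of 2.27 for C7-C5. C3-C5 has covered 43% of the way to its product bond order, and C1-C7 has covered 25% of the way to its product bond order. The two forming bonds have made 34% of their change in bond order on average. The blind forecast that the transition state would be central does not hold: the saddle point is early.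

Now the orbitals of the two partners. Partner B has the HOMO of partner B at -6.2 eV at B3LYP-D3(BJ)/def2-SVP, and partner A has the LUMO of partner A at -1.4 eV at B3LYP-D3(BJ)/def2-SVP. The gap from the HOMO of partner A to the LUMO of partner B at B3LYP-D3(BJ)/def2-SVP, 8.0 eV, is larger than the gap from the HOMO of partner B to the LUMO of partner A at B3LYP-D3(BJ)/def2-SVP, 4.8 eV. Charge comes next. Partner A has taken up 0.09 e of charge at the transition state, and partner B has given up 0.09 e of charge at the transition state.

This brings us to energy, the question you will want settled. What follows is electronic energy at ωB97M-V/def2-TZVP on geometries from B3LYP-D3(BJ)/def2-SVP in the gas phase wherever nothing else is named, with each barrier counted from the complex of the two partners. For the step as a whole, the calculation gives a -31.3 kcal/mol reaction energy in electronic energy between the minima at the two ends of the path at ωB97M-V/def2-TZVP//B3LYP-D3(BJ)/def2-SVP in the gas phase. Next come the cost of reshaping each partner and the interaction between them. The 23.2 kcal/mol of electronic energy to distort partner A, the 18.2 kcal/mol of electronic energy to distort partner B and the electronic interaction energy of -19.2 kcal/mol between them add up to the barrier of 22.2 kcal/mol in electronic energy above the separated molecules at B3LYP-D3(BJ)/def2-SVP in the gas phase. Finally, the climb from the complex itself. In the calculation the step faces a 33.8 kcal/mol barrier in electronic energy above the complex of the two partners at ωB97M-V/def2-TZVP//B3LYP-D3(BJ)/def2-SVP in the gas phase. The blind forecast of 24.0 kcal/mol for the barrier in electronic energy above the complex of the two partners at ωB97M-V/def2-TZVP//B3LYP-D3(BJ)/def2-SVP in the gas phase was 9.8 kcal/mol too low.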